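A first look takes in the step as drawn: `C[C:1](=[O:9])[N:2](c1ccc(C(F)(F)F)cc1)[SiH3:3]>>C/[C:1]([O:9][SiH3:3])=[N:2]\c1ccc(C(F)(F)F)cc1`. As drawn, from left to right, this step is a 1,3-shift of a silyl group from nitrogen to oxygen. The forecaster pictured a cyclic saddle point that would hold silicon between N2 and O9.

The drawing fixes what must change. Si3-N2 breaks and Si3-O9 forms, N2-C1 rises to a double bond, and C1-O9 drops to a single bond. The silyl group carries three hydrogens, C1 carries a methyl group, and N2 carries a phenyl ring with a trifluoromethyl group opposite the nitrogen.

The forecaster reasoned that silicon would accept a nearly pentacoordinate centre because its valence shell would expand easily and its bonds would be long and polar. It thought the saddle point would cost less here than in the analogous carbon case. The forecaster argued that the trifluoromethylphenyl group would withdraw electron density from N2 and would leave its lone pair less available to silicon. That should weaken the nitrogen-silicon bond. It reasoned that oxygen would pair well with silicon as a hard donor and that the forming bond would be strong. The small silyl group should offer little resistance. The forecaster concluded that the aryl group would destabilise the reactant side and would bring the barrier slightly down.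

For the geometry, the forecaster assumed a synchronous passage through the saddle point. It expected both partial bonds to be stretched relative to their normal lengths. It guessed one length for Si3-N2 and one for Si3-O9, beside its single figure for the barrier. The forecaster judged that bond-making and bond-breaking would be balanced and that the transition state would be central.

The energies come now. The level is PBE0-D3(BJ)/def2-SVP//B3LYP-D3(BJ)/def2-SVP in the gas phase and the energies are given in electronic energy, unless something else is named; a barrier is counted from the minimum at the reactant end of the path. For this step the calculation finds a barrier of 10.3 kcal/mol in electronic energy above the minimum at the reactant end of the path at PBE0-D3(BJ)/def2-SVP//B3LYP-D3(BJ)/def2-SVP in the gas phase. The blind forecast of 18.0 kcal/mol for the barrier in electronic energy above the minimum at the reactant end of the path at PBE0-D3(BJ)/def2-SVP//B3LYP-D3(BJ)/def2-SVP in the gas phase lies 7.7 kcal/mol over the calculated value. The two ends of the path are separated by a 2.6 kcal/mol reaction energy in electronic energy between the minima at the two ends of the path at PBE0-D3(BJ)/def2-SVP//B3LYP-D3(BJ)/def2-SVP in the gas phase.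

Geometry is the next question. On the nitrogen side of silicon, the path opens with an Si3-N2 distance of 1.80 Å at the reactant end of the path, and the saddle point carries an Si3-N2 distance of 2.04 Å at the transition state. The forecast of 2.05 Å for Si3-N2 is 0.01 Å longer than the calculated value and counts as a hit. The oxygen side closes the path with an Si3-O9 distance of 1.72 Å at the product end of the path, and the saddle point carries an Si3-O9 distance of 1.94 Å at the transition state. The forecast of 1.95 Å for Si3-O9 is 0.01 Å longer than the calculated value and counts as a hit.

Electronic structure comes into view through two further quantities. Charges are IAO charges and bond orders are Wiberg bond orders in the IAO basis, at B3LYP-D3(BJ)/def2-SVP. The calculation sets Si3 with a charge of 0.75 e at the reactant end of the path beside Si3 with a charge of 0.78 e at the transition state. Nitrogen has N2 with a charge of -0.44 e at the reactant end of the path beside N2 with a charge of -0.34 e at the transition state. Oxygen has O9 with a charge of -0.47 e at the reactant end of the path beside O9 with a charge of -0.51 e at the transition state.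

How far have the bonds come at the saddle point? Around silicon the optimised structure has Si3-O9 with a bond order of 0.44 and Si3-N2 with a bond order of 0.46. Around carbon it has N2-C1 with a bond order of 1.47 and C1-O9 with a bond order of 1.33. Along the path the bonds change in one stage. Si3-O9 has made 58% of its change in bond order at the transition state, and Si3-N2 has made 46% of its change in bond order. On average the two forming and breaking bonds stand at 52% of their change in bond order, and the same structure has a synchronicity of 0.88 at the transition state. The blind forecast that the transition state would be central holds: the saddle point is central.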